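What could the forecaster see, and what was hidden from it? It saw the drawn reactant `C[C:6](=O)[N:8](C)[NH:2]C`, the two products `C/[N:2]=[N:8]/C` and `C[CH:6]=O`, and the bonds that change. It saw no number of the calculation.

What do the structures themselves say? In the reactant H2 is bonded to N2, N2 is bonded to N8, and N8 bears the acetyl carbon C6. In the products the former H2 is bonded to C6, and the two nitrogens are joined by a double bond. So C6-H2 forms, N2-H2 breaks and N8-C6 breaks, while N8-N2 rises to a double bond. The four reacting atoms H2, N2, N8 and C6 close a ring of four atoms at the transition state.

How high did the forecaster think the climb would be? The forecaster reasoned that a hydrogen handed over inside so tight a ring should be costly. It reasoned that the breaking and the forming bond to the hydrogen could not both be well aligned. It also thought that the carbonyl carbon would have to change its shape while the lone pair on nitrogen fed the new double bond. The forecaster judged that the acetyl group should help somewhat, because the carbonyl carbon would accept the hydrogen readily. The forecaster assumed as well, mistakenly, that the bond from N8 to the carbonyl carbon would be loosened by the sharing of the nitrogen lone pair with the carbonyl group; that sharing in fact strengthens the bond.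

Where did it place the transition state? The forecaster expected the new double bond between the nitrogens to offset what the amide gives up. On that footing it expected a central transition state, and it pictured the bond to hydrogen and the bond to nitrogen at C6 as each changed to a middling degree. The new bond to hydrogen should then be stretched beyond its final length, and the bond to nitrogen should be elongated beyond its amide value.

Whose numbers come next?

The RGD1 data set reports no path followed from this saddle point at a DFT level; it assigned the saddle point to this reaction with a trained classifier. The saddle point and the energies are the set's: electronic energies at B3LYP-D3/TZVP in the gas phase, each side as the set optimised it, each molecule on its own. Ours, at B3LYP-D3(BJ)/def2-SVP on the set's geometries, are the bond orders (Wiberg, IAO basis) and the IAO charges.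

What does the ring look like at the saddle point? The calculation gives lengths of 1.28 Å for C6-H2 and 1.54 Å for N2-H2 and 1.73 Å for N8-C6 at the transition state. In bond orders it gives a bond order of 0.54 for C6-H2 and a bond order of 1.24 for N8-N2. On the two breaking bonds: the bond order of N8-C6 at the transition state, 0.61, is larger than that of N2-H2, 0.28.

How far has each bond changed in that one picture? On the shares of change: C6-H2 has made 60% of its change in bond order at the transition state, N2-H2 has made 68% of its change in bond order, and N8-C6 has made 49% of its change in bond order. On their mean: the three forming and breaking bonds have made 59% of their change in bond order on average. The calculation also gives a synchronicity of 0.91 at the transition state.

How is the charge spread over the ring? The calculation finds H2 with a charge of 0.08 e at the transition state and C6 with a charge of 0.31 e. The nitrogens appear as N2 with a charge of -0.11 e and N8 with a charge of -0.21 e.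

What are the energies? The calculation gives a 93.2 kcal/mol barrier above the reactant. For the step as a whole it gives a reaction energy that comes to 29.4 kcal/mol. At this level it puts the separate products higher than the forecaster expected in guessing that the new double bond would offset what the amide gives up. For the back reaction it gives a 63.8 kcal/mol reverse barrier above the separate products.

What became of the forecast, item by item? On the position of the transition state: the blind forecast that the transition state would be central holds: the transition state is central. On the forming bond: the blind forecast of 1.40 Å for C6-H2 at the transition state came out 0.12 Å too long, which counts as a hit. On the bond between nitrogen and the acetyl carbon: the forecast of 1.85 Å for N8-C6 came out 0.12 Å too long, which counts as a hit. On the barrier: the blind forecast of 47.0 kcal/mol for the barrier came out 46.2 kcal/mol too low.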